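`Br[c:1]1nc[cH:8][n:3][n:4]1.CCC(=O)C(C)(C)[C:9]#[CH:7]`

I need C1-C7 and C8-C9 made and C1-N4 and N3-C8 broken in `Br[c:1]1nc[cH:8][n:3][n:4]1.CCC(=O)C(C)(C)[C:9]#[CH:7]>>CCC(=O)C(C)(C)[c:9]1[cH:8]cn[c:1](Br)[cH:7]1.[N:3]#[N:4]`. I read the partners. C7 and C9 are the two alkyne carbons of `[CH:7]#[C:9]C(C)(C)C(=O)CC`. C1 carries the bromine in `Br[c:1]1nc[cH:8][n:3][n:4]1`. N3 and N4 are bonded to each other in that ring, and both leave as `N#N`. C7 ends up bonded to C1 and C9 to C8, so a new ring closes in `CCC(=O)C(C)(C)c1ccnc(Br)c1`.

As drawn, from left to right, this step is a Diels-Alder reaction of a triazine or pyridazine with an alkyne in which dinitrogen leaves in the same kinetic step. From the saddle point the path followed at this level leads down to the aromatic ring and dinitrogen and passes the bicyclic adduct's geometry without stopping at a minimum.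

How high is the saddle point above the two molecules? What happens to that height when the kind of energy changes, and when the level changes? I fix my convention now: unless something else is named, an energy here is an electronic energy at ωB97M-V/def2-TZVP on geometries from B3LYP-D3(BJ)/def2-SVP in the gas phase and a barrier is counted from the separated molecules. The calculation gives a 21.5 kcal/mol barrier at ωB97M-V/def2-TZVP//B3LYP-D3(BJ)/def2-SVP in the gas phase, in electronic energy, above the separated molecules. That is my reference.

I step through the kinds of energy in order. I write down a 22.3 kcal/mol barrier at ωB97M-V/def2-TZVP//B3LYP-D3(BJ)/def2-SVP in the gas phase, in electronic energy with zero-point energy, above the separated molecules. Then I note a 21.7 kcal/mol barrier at ωB97M-V/def2-TZVP//B3LYP-D3(BJ)/def2-SVP in the gas phase, in enthalpy, above the separated molecules.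

The free energy of activation is the free energy of the saddle point minus that of the reactants in their standard state. My number here is a 36.5 kcal/mol barrier at ωB97M-V/def2-TZVP//B3LYP-D3(BJ)/def2-SVP in the gas phase, in free energy (harmonic, 1 atm), above the separated molecules. I give the low modes their own treatment and get a 37.0 kcal/mol barrier at ωB97M-V/def2-TZVP//B3LYP-D3(BJ)/def2-SVP in the gas phase, in free energy (low modes after Grimme, 1 atm), above the separated molecules. I switch the standard state and get a 34.6 kcal/mol barrier at ωB97M-V/def2-TZVP//B3LYP-D3(BJ)/def2-SVP in the gas phase, in free energy (harmonic, 1 M), above the separated molecules. With both choices made, I have a 35.1 kcal/mol barrier at ωB97M-V/def2-TZVP//B3LYP-D3(BJ)/def2-SVP in the gas phase, in free energy (low modes after Grimme, 1 M), above the separated molecules.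

Now I hold the geometries and vary the level. On the geometries optimised at B3LYP-D3(BJ)/def2-SVP, the saddle point's and those of the minima on both sides, the barrier in electronic energy above the separated molecules in the gas phase comes to 17.3 kcal/mol at B3LYP-D3(BJ)/def2-SVP, 28.0 kcal/mol at B3LYP/6-31G(d), 21.3 kcal/mol at B3LYP-D3(BJ)/def2-TZVP, 20.8 kcal/mol at ωB97X-D/def2-SVP and 21.5 kcal/mol at ωB97M-V/def2-TZVP. I measure each one against the geometry's own level, and from B3LYP-D3(BJ)/def2-SVP to B3LYP/6-31G(d)//B3LYP-D3(BJ)/def2-SVP the barrier, counted from the separated molecules, rises by 10.7 kcal/mol; both barriers are in electronic energy in the gas phase. Next, from B3LYP-D3(BJ)/def2-SVP to B3LYP-D3(BJ)/def2-TZVP//B3LYP-D3(BJ)/def2-SVP the barrier, counted from the separated molecules, rises by 4.0 kcal/mol; both barriers are in electronic energy in the gas phase. Then, from B3LYP-D3(BJ)/def2-SVP to ωB97X-D/def2-SVP//B3LYP-D3(BJ)/def2-SVP the barrier, counted from the separated molecules, rises by 3.5 kcal/mol; both barriers are in electronic energy in the gas phase.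

Where does the step lead? The step gives a -96.4 kcal/mol reaction energy at B3LYP-D3(BJ)/def2-SVP in the gas phase, in electronic energy, between the minima at the two ends of the path. The path has a -99.3 kcal/mol reaction energy at ωB97M-V/def2-TZVP//B3LYP-D3(BJ)/def2-SVP in the gas phase, in electronic energy, between the minima at the two ends of the path.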